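Looking at the five-membered ring of `[H]/N=[C:4]1/[C:9](=C)[NH:7][NH:5][CH2:8]1`, the forecaster thought at once of a ring that falls apart into two fragments. The drawn structures say which cuts are needed: C4-C9 breaks and C8-N5 breaks, leaving `[NH+]#[C:4][CH2-:8]` and `[H]/[N:5]=[NH+:7]/[C-:9]=C`. Both products carry formal charges of opposite sign within one molecule, while the reactant is drawn without any.

From that contrast the forecaster reasoned that the fragments should sit very high in energy with nothing around them to steady the separated charges. It reasoned that so costly a reaction should have a late transition state, and that both breaking bonds would already be considerably stretched there. On the two lengths the forecaster argued from what each carbon becomes. It thought that C4 and C9 would each join a conjugated system, with the imine going toward a nitrile and the exocyclic methylene taking up the developing negative charge (a mistake about the methylene, since the lone pair forming on C9 is orthogonal to the C=C π bond and cannot spread into it), and that C4-C9 should therefore be the more stretched of the two. The forecaster pictured C8 as a saturated methylene whose new negative charge would be steadied only by the forming nitrile, so that C8-N5 should be stretched less. For the barrier it reasoned that charge-separated products should make the climb greater than in ring openings that release neutral molecules.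

What has to be known before any of this can be weighed? To begin with, whether there is a genuine saddle point joining ring and fragments. The optimised structure has a single imaginary frequency of 355i cm-1, and the path has a single stage. The reacting atoms form a ring of five atoms there.

How long are the two breaking bonds? Each needs its starting value. The calculation finds C4-C9 measuring 1.49 Å at the reactant end of the path and C4-C9 measuring 2.28 Å at the transition state. On this carbon-carbon distance, the forecast of 2.30 Å for C4-C9 came out 0.02 Å too long, which counts as a hit. The other bond begins with C8-N5 measuring 1.46 Å at the reactant end of the path and reaches C8-N5 measuring 2.56 Å at the transition state. The forecast of 2.10 Å for C8-N5 came out 0.46 Å too short.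

A length alone does not say how much bonding is left, and for that a definition is required: the bond orders are of Wiberg's kind, in the IAO basis and the charges are IAO charges, at B3LYP-D3(BJ)/def2-SVP. With that settled, the bond order of C4-C9 at the transition state, 0.23, and that of C8-N5, 0.20, are about the same. What of the three bonds that stay in the fragments? The saddle point shows C8-C4 with a bond order of 1.64 at the transition state, N7-C9 with a bond order of 1.35 and N7-N5 with a bond order of 1.33. How do the two cuts share the motion over the top? Of the stretching of the two breaking bonds in the imaginary mode, C4-C9 makes up 85%.

Where does charge collect? On the methylene carbon the analysis gives a charge of -0.18 e on C8 at the reactant end of the path and a charge of -0.39 e on C8 at the transition state. Its former partner carries a charge of -0.31 e on N5 at the reactant end of the path and a charge of -0.43 e on N5 at the transition state.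

How far along the way does the saddle point stand? In bond-order terms, the two breaking bonds have made 79% of their change in bond order on average. As to its position, the blind forecast that the transition state would be late holds: the saddle point is late.

That leaves the energies, and a convention must come before them: what follows is electronic energy at ωB97M-V/def2-TZVP on geometries from B3LYP-D3(BJ)/def2-SVP in the gas phase wherever nothing else is named, with each barrier counted from the minimum at the reactant end of the path. The fragments are reached with a reaction energy of 77.9 kcal/mol in electronic energy between the minima at the two ends of the path at ωB97M-V/def2-TZVP//B3LYP-D3(BJ)/def2-SVP in the gas phase. Does the height of the climb depend on the functional chosen? Two of them give a barrier of 80.7 kcal/mol in electronic energy above the minimum at the reactant end of the path at B3LYP-D3(BJ)/def2-SVP in the gas phase and a barrier of 85.7 kcal/mol in electronic energy above the minimum at the reactant end of the path at M06-2X/def2-TZVP//B3LYP-D3(BJ)/def2-SVP in the gas phase. The third puts the saddle point at a barrier of 87.9 kcal/mol in electronic energy above the minimum at the reactant end of the path at ωB97M-V/def2-TZVP//B3LYP-D3(BJ)/def2-SVP in the gas phase. Against this figure, the blind forecast of 58.0 kcal/mol for the barrier in electronic energy above the minimum at the reactant end of the path at ωB97M-V/def2-TZVP//B3LYP-D3(BJ)/def2-SVP in the gas phase came out 29.9 kcal/mol too low.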